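In the nitrile ylide `[CH:8]#[N+:1][CH2-:5]`, C8 is a terminal carbon carrying one hydrogen and C5 is a terminal carbon carrying two, with N1 between them; N1 bears the formal positive charge and C5 the formal negative charge. In the alkyne `CC(=O)OC[C:3]#[C:9]C`, C3 bears a methylene group linked through oxygen to an acetyl group, and C9 bears a methyl group. The step as drawn is `[CH:8]#[N+:1][CH2-:5].CC(=O)OC[C:3]#[C:9]C>>CC(=O)OC[C:3]1=[C:9](C)[CH2:5][N:1]=[CH:8]1`. The step drawn here, read from left to right, is a 1,3-dipolar cycloaddition of a nitrile ylide to an alkyne. The product `CC(=O)OC[C:3]1=[C:9](C)[CH2:5][N:1]=[CH:8]1` has no formal charges and holds a five-membered ring of four carbons and one nitrogen. Two bonds form: C8-C3 links the ylide end bearing one hydrogen to the alkyne carbon bearing the ester arm, and C5-C9 links the methylene end of the ylide to the alkyne carbon bearing the methyl group. No bond breaks as drawn. C3-C9, a triple bond in the alkyne, is a double bond in the product, and the carbon-nitrogen triple bond of the ylide is a double bond there as well. In the product, C5 is a methylene group between C9 and N1, and C8 is a ring carbon with one hydrogen, double-bonded to N1. The two levels differ in how the energy is computed, not in the structures: the geometries are those of B3LYP-D3(BJ)/def2-SVP; all energies are electronic energies in the gas phase; by reaction energy is meant the difference between the separate, relaxed molecules of the two sides. This step's reaction energy reads -91.4 kcal/mol at M06-2X/def2-TZVP and -96.4 kcal/mol at ωB97M-V/def2-TZVP; that is a shift of -5.0 kcal/mol. In this class, with 296 steps counted, the median shift is -4.8 kcal/mol, with eight of ten between -5.7 kcal/mol and -4.2 kcal/mol; among those counted, this step lies inside that span. On a further step of the class, the reaction energy at ωB97M-V/def2-TZVP is estimated as the one at M06-2X/def2-TZVP less 4.8 kcal/mol; 0.9 kcal/mol is the margin (how far that span reaches from its median); what the margin covers is the shift's spread among the counted steps, not the error of either level. This step by the rule: -91.4 kcal/mol less 4.8 kcal/mol comes to -96.2 kcal/mol; the calculation at ωB97M-V/def2-TZVP has -96.4 kcal/mol; the difference, 0.2 kcal/mol, is inside the margin.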